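`C[Si](C)(C)[N:8]=[N+:6]=[N-:4].N#C[C:1]#[C:3]C#N>>C[Si](C)(C)[n:8]1[n:6][n:4][c:3](C#N)[c:1]1C#N`

`Fc1ccc([N:8]=[N+:6]=[N-:4])cc1.N#C[C:1]#[C:3]C#N>>N#C[c:1]1[n:8](-c2ccc(F)cc2)[n:6][n:4][c:3]1C#N`

The two reactions drawn here belong to one class: read from left to right, each is a 1,3-dipolar cycloaddition of an azide to an alkyne.

Both reactions share one alkyne, a straight chain of four carbons capped by a nitrogen at each end. Its inner carbons, C1 and C3, are joined by a triple bond, and each carries a cyano group, so the two alkyne carbons are equivalent as drawn. Both reactions also share the azide unit, a chain of three nitrogens, N8, N6 and N4. It is drawn with double bonds N8-N6 and N6-N4, a positive charge on N6 and a negative charge on N4.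

In the trimethylsilyl member and in the 4-fluorophenyl member, two bonds form, N8-C1 and N4-C3. No connection between atoms breaks as drawn: N8-N6, N6-N4 and C1-C3 all stand in the product ring. That ring has five atoms, three nitrogens and two carbons, and it carries no formal charges.

The one group that is changed sits on N8, an atom that takes a new bond. In the trimethylsilyl member, N8 is bonded to a silicon atom bearing three methyl groups. In the 4-fluorophenyl member, N8 is bonded to a benzene ring, with fluorine on the ring carbon opposite the point of attachment. Each product is a triazole with that group on N8, next to C1, and a cyano group on each of C1 and C3.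

No structure is optimised anew for either level: the geometries are those of B3LYP-D3(BJ)/def2-SVP; a gap is called only where it is larger than 1.0 kcal/mol; for either member a barrier is the height above the separated molecules; every barrier below is an electronic energy in the gas phase.

At M06-2X/def2-TZVP the barrier is 17.6 kcal/mol for the trimethylsilyl member and 18.7 kcal/mol for the 4-fluorophenyl member; the gap is 1.1 kcal/mol, and the lower barrier is the trimethylsilyl member's.

At ωB97M-V/def2-TZVP one finds a barrier of 15.1 kcal/mol for the trimethylsilyl member and of 16.0 kcal/mol for the 4-fluorophenyl member; the gap, 0.9 kcal/mol, is too close to call.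

Between M06-2X/def2-TZVP and ωB97M-V/def2-TZVP the two barriers move by -2.5 kcal/mol (the trimethylsilyl member) and -2.7 kcal/mol (the 4-fluorophenyl member); the gap, the 4-fluorophenyl member's barrier less the trimethylsilyl member's, goes from +1.1 kcal/mol to +0.9 kcal/mol: a move of 0.2 kcal/mol.

Among 510 counted pairs that 385 reactions of the class form, barriers move by 2.6 kcal/mol in the median, gaps by 0.1 kcal/mol, each taken without its sign; in eight of ten pairs the gap moves by 0.3 kcal/mol at most; the order that is called at M06-2X/def2-TZVP, in 275 pairs, stands at ωB97M-V/def2-TZVP in 258, is turned round in none and is too close to call in 17; the count takes in this pair too.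

If a further pair of this class is in question, the gap at ωB97M-V/def2-TZVP is estimated as the gap at M06-2X/def2-TZVP, plus or minus 0.3 kcal/mol in eight cases of ten; a single barrier is another matter: its median move, 2.6 kcal/mol, is at least twice the gap's, 0.1 kcal/mol; how true either level is lies outside these numbers.

With 0.2 kcal/mol, the move of this pair's gap lies within the allowance of 0.3 kcal/mol; the pair's order, called at M06-2X/def2-TZVP, comes too close to call at ωB97M-V/def2-TZVP.

How often such an estimate holds was counted on some computed cases of the class; for further cases it may hold less often.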